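The ethyl member is drawn as `CC/[C:4]([CH:9]=[CH2:7])=[CH:6]/[CH:2]=[CH:3]\[CH3:1]>>CC[C:4](=[CH:9]/[CH3:7])/[CH:6]=[CH:2]\[CH:3]=[CH2:1]`, and the fluoro member as `F/[C:4]([CH:9]=[CH2:7])=[CH:6]/[CH:2]=[CH:3]\[CH3:1]>>F[C:4](=[CH:9]/[CH3:7])/[CH:6]=[CH:2]\[CH:3]=[CH2:1]`. The two reactions shown share their class: either one, taken from left to right as drawn, is a [1,7]-sigmatropic hydrogen shift.

The single change between the two structures is the group on C4: an ethyl group in the ethyl member, a fluorine atom in the fluoro member. The left-hand side of each reaction is an open chain of seven carbons, running C1, C3, C2, C6, C4, C9, C7, with a methyl end at C1 that carries H1 and a methylene end at C7. On the right-hand side, C7 is the methyl end carrying the former H1 and C1 is the methylene end. H1-C1 breaks and H1-C7 forms. C1-C3, C2-C6 and C4-C9 each rise to a double bond; C3-C2, C6-C4 and C9-C7 each drop to a single bond. On both sides the group sits on C4, itself an atom whose carbon-carbon bonds change, two bonds from C7 and four from C1.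

Lower means more negative or less positive, and a lower member is named only where the two differ by more than 1.0 kcal/mol; structures are not part of the comparison: reactants and products are those optimised at B3LYP-D3(BJ)/def2-SVP for both levels; a reaction energy is, for both members, the difference between the reactant and the product, each at its lowest located minimum, left-hand side subtracted from right-hand side; only the level changes; the reaction energies stay electronic and in the gas phase. The ethyl member has a reaction energy of 3.5 kcal/mol at B3LYP/def2-SVP, the fluoro member one of 0.9 kcal/mol; the two differ by 2.6 kcal/mol, with the fluoro member the lower. For the reaction energy at B3LYP-D3(BJ)/def2-SVP the calculation returns 2.6 kcal/mol for the ethyl member and 0.9 kcal/mol for the fluoro member, so that the fluoro member lies 1.7 kcal/mol lower. The difference, the fluoro member's reaction energy less the ethyl member's, is what a formal exchange would cost or give: the fluoro member's reaction forwards together with the ethyl member's backwards. The step from B3LYP/def2-SVP to B3LYP-D3(BJ)/def2-SVP changes the reaction energy of the ethyl member by -0.9 kcal/mol and that of the fluoro member by 0.0 kcal/mol; the difference was -2.6 kcal/mol and becomes -1.7 kcal/mol: a change of 0.9 kcal/mol. The count for this class covers 164 pairs built from 66 reactions: a pair's difference changes by a median of 0.3 kcal/mol, against 1.1 kcal/mol for a reaction energy alone, both as sizes; in eight pairs out of ten the change is 0.7 kcal/mol or less; ranking is possible at B3LYP/def2-SVP for 92 pairs: at B3LYP-D3(BJ)/def2-SVP the ranking comes out the same in 82, opposite in none, too close to call in 10; that count includes this pair. For a pair of the class that was not counted, no correction is applied: the difference at B3LYP/def2-SVP is taken over at B3LYP-D3(BJ)/def2-SVP, and eight times out of ten that misses by 0.7 kcal/mol or less; in 82 of the 92 ranked pairs the lower member stays the same; one reaction energy alone shifts by 1.1 kcal/mol in the median, at least double the 0.3 kcal/mol of a difference; agreement between the two settings is counted; the accuracy of either level is a separate matter. This pair's own difference changes by 0.9 kcal/mol between the two settings, outside the rule's 0.7 kcal/mol; the ranking is the same both times: the fluoro member lies lower at B3LYP/def2-SVP and at B3LYP-D3(BJ)/def2-SVP.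

How often such an estimate holds was counted on some computed cases of the class; for further cases it may hold less often.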